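What has to happen to the bonds in `O=C[C:5]1=[C:2](c2ccccc2)[CH2:3][O:4][C:8](=O)[CH2:6]1>>O=C[C:5]([C:2](c1ccccc1)=[CH2:3])=[CH2:6].O=[C:8]=[O:4]`, and what barrier does the calculation give for that step?

Two bonds have to break: C6-C8 and C3-O4. As drawn, from left to right, this step is a retro-hetero-Diels-Alder loss of carbon dioxide from a 3,6-dihydro-2-pyranone to a diene. Start with the reactant, `O=C[C:5]1=[C:2](c2ccccc2)[CH2:3][O:4][C:8](=O)[CH2:6]1`. It holds a six-membered ring of C5, C2, C3, O4, C8 and C6, with a double bond between C5 and C2. C8 is the carbonyl carbon of that ring: it carries a doubly bonded oxygen outside the ring and single bonds to O4 and C6. C3 and C6 are methylene carbons, each with two hydrogens. C5 bears a formyl group, and C2 bears a phenyl group. Each of the two breaking bonds has one end on the carbon chain, C6 or C3, and the other end on the small fragment, C8 or O4. In that fragment, O4-C8 rises to a double bond. C8, O4 and the carbonyl oxygen make up `O=C=O`. In the chain, C6-C5 rises to a double bond and C2-C3 rises to a double bond, while C5-C2 drops to a single bond. The four carbons C6, C5, C2 and C3 now form the open diene `[CH2:6]=[C:5](C=O)[C:2](=[CH2:3])c1ccccc1`, with methylene ends at C6 and C3.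

The zero of every barrier is the reactant at its lowest located minimum; barriers are told in electronic energy, at B3LYP-D3(BJ)/def2-SVP; a solvent model enters by single points alone, on the geometries optimised in the gas phase. From a conductor-like polarizable continuum model of acetonitrile to the SMD (solvation model based on density) continuum model of acetonitrile this step's barrier goes from 45.2 kcal/mol to 45.3 kcal/mol, a shift of +0.1 kcal/mol with the change of model. Looking at all 493 counted steps of this class, eight of ten shifts lie from +0.3 kcal/mol to +1.1 kcal/mol, around a median of +0.7 kcal/mol; this step belongs to those counted and lies below that span. Turning to a further step of this class, add 0.7 kcal/mol to the value in the conductor-like model of acetonitrile, and the result estimates that step's barrier in the SMD model of acetonitrile, in most cases within 0.4 kcal/mol (so far does the span reach from its median); that margin is on the change of model alone; with 0.4 kcal/mol of margin on 0.7 kcal/mol, eight cases of ten share the sign of the shift, while its size runs from +0.3 kcal/mol to +1.1 kcal/mol. This step's barrier by the rule is 45.2 kcal/mol plus 0.7 kcal/mol, which is 45.9 kcal/mol; in the SMD model of acetonitrile the calculation finds 45.3 kcal/mol; the gap, 0.6 kcal/mol, lies outside the margin; without the 0.7 kcal/mol of the rule the gap is 0.1 kcal/mol, the smaller of the two: here the 0.7 kcal/mol takes the estimate further off.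

How often such an estimate holds was counted on some computed cases of the class; for further cases it may hold less often.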